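`[H]/[N:1]=[CH:2]\C.C=[C:9]=[CH:8][CH2:7]N`

Two bonds have to be made here, C2-C9 and N1-H7, and one has to be given up: C7-H7 breaks. That is the whole ledger of sigma bonds, and the rest is a shuffle of double bonds around them.

The partners are the imine `[H]/[N:1]=[CH:2]\C` and the allenyl amine `C=[C:9]=[CH:8][CH2:7]N`. In the imine, N1 is doubly bonded to C2, which also carries a methyl group. In the allene, C9 is the central carbon of the cumulated pair of double bonds, C8 is its neighbour, and C7 is the methylene carbon that bears the amino group and the hydrogen H7. The product is `C=[C:9](/[CH:8]=[CH:7]/N)[CH:2](C)[NH2:1]`. Reading it against the starting materials, C2 is now attached to C9, N1 has picked up H7 and become a primary amine nitrogen, and the terminal methylene double bond on C9 is still there. C2-N1 drops to a single bond. C9-C8 drops to a single bond as well, and C8-C7 rises to a double bond, so the amino group ends up on a diene.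

Counting round the atoms that take part, N1, C2, C9, C8, C7 and H7, the reacting atoms form a ring of six at the transition state. The hydrogen travels across one side of that ring while the carbon-carbon bond closes on the other side.

That leaves several things open. How high is the climb? Where along the path does the top lie? Does the hydrogen transfer or the carbon-carbon bond stand further on at the top? And does the path run through in one go or in separate stages?

Two conventions are needed for what comes next: unless something else is named, an energy here is an electronic energy at B3LYP-D3(BJ)/def2-SVP in the gas phase, and a barrier is counted from the complex of the two partners; and by bond order is meant the Wiberg bond order in the IAO basis, by charge the IAO charge.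

Start at the reactant end and look at how close C2 stands to C9, and where H7 sits between C7 and N1. In the calculation, at 1% of the stretch of the path in which the bonds change the electronic energy at B3LYP-D3(BJ)/def2-SVP in the gas phase is 9.0 kcal/mol above the complex of the two partners, with C2-C9 at 2.84 Å (bond order 0.03), N1-H7 at 1.84 Å (0.07), C7-H7 at 1.11 Å (0.86).

The next thing to find is the top of the path. As located, the transition state lies at 47% of the stretch of the path in which the bonds change, and judged by how far the bond changes have come, the transition state is central. Which of the two new bonds has come further there? The computed bond orders say that N1-H7 is further along than C2-C9 at the transition state. For each bond in turn there is also a midpoint of its own. C7-H7 reaches half of its change at 46% of the stretch of the path in which the bonds change. N1-H7 reaches half of its change at 47% of that stretch. C2-C9 reaches half of its change at 57% of that stretch. As to the number of stages, the path has a single stage.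

Now the height. The path's own top amounts to a 26.8 kcal/mol barrier in electronic energy above the complex of the two partners at B3LYP-D3(BJ)/def2-SVP in the gas phase. A single-point energy on the same geometries gives a 35.8 kcal/mol barrier in electronic energy above the complex of the two partners at ωB97M-V/def2-TZVP//B3LYP-D3(BJ)/def2-SVP in the gas phase.

What remains is the product side. The things to check there are whether H7 still has any hold on C7, and what distance is left between C2 and C9. On that side of the top, at 75% of the stretch of the path in which the bonds change the electronic energy at B3LYP-D3(BJ)/def2-SVP in the gas phase is 2.8 kcal/mol above the complex of the two partners, with C2-C9 at 2.07 Å (bond order 0.69), N1-H7 at 1.03 Å (0.86), C7-H7 at 1.90 Å (0.06).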